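A: At the reactant end of the path stands `COc1ccccc1[C:8]1=[CH:6][CH2:4][C:5](=[O:2])[CH2:3]1`, a ketone in a five-membered ring. Going round the ring we meet C8, C6, C4, C5 and C3, and then C8 again.

B: What sits on those atoms?

A: C5 is the carbonyl carbon, with O2 on it. C3 and C4 are the two methylene groups on either side of C5. C8 and C6 share the ring's double bond, and C8 carries a benzene ring with a methoxy group on the carbon next to the point of attachment.

B: And at the product end?

A: Two molecules: the diene `C=CC(=C)c1ccccc1OC` and carbon monoxide, `[C-]#[O+]`.

B: Then which bonds have to change?

A: Two bonds break, C4-C5 and C3-C5, and that takes C5 and O2 out of the ring as one unit. C4-C6 rises to a double bond. C8-C3 rises to a double bond. C6-C8 drops to a single bond. C5-O2 is drawn double in the ketone and triple in carbon monoxide.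

B: That leaves three questions open. Where along the path does the transition state lie? How high is it? And do the two breaking bonds change together or one after the other?

A: We can walk the path and take them as they come. By bond order is meant the Wiberg bond order in the IAO basis. The lengths and bond orders of C4-C5 and C3-C5 are the things to watch.

B: And the energies?

A: Energies are given in electronic energy at B3LYP-D3(BJ)/def2-SVP in the gas phase, unless something else is named, and a barrier is counted from the minimum at the reactant end of the path.

B: Take the ring at a point near the start of the stretch. Where do C5 and its two neighbours stand there?

A: In the calculation, at 24% of the stretch of the path in which the bonds change the electronic energy at B3LYP-D3(BJ)/def2-SVP in the gas phase is 36.8 kcal/mol above the minimum at the reactant end of the path, with C4-C5 at 1.93 Å (bond order 0.71), C3-C5 at 1.69 Å (0.85).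

B: Now the question of sequence. Where along the stretch does each breaking bond reach the middle of its change?

A: Computed along the path, C4-C5 is half changed at 44% of the stretch of the path in which the bonds change, and C3-C5 is half changed at 51% of that stretch.

B: Where is the saddle point, then?

A: The transition state lies at 53% of that stretch, and judged by how far the bond changes have come, the transition state is central.

B: How high is it?

A: The molecule has to cross a barrier of 54.1 kcal/mol in electronic energy above the minimum at the reactant end of the path at B3LYP-D3(BJ)/def2-SVP in the gas phase. Beside that stands a barrier of 56.3 kcal/mol in electronic energy above the minimum at the reactant end of the path at ωB97M-V/def2-TZVP//B3LYP-D3(BJ)/def2-SVP in the gas phase.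

B: Does a second stage come between the saddle point and the product end?

A: The path has a single stage.

B: Then go to the end of the stretch. What is there to look at?

A: C5 with O2 on it, and the distances from C5 to C3 and C4. Here, at 99% of the stretch of the path in which the bonds change the electronic energy at B3LYP-D3(BJ)/def2-SVP in the gas phase is 37.9 kcal/mol above the minimum at the reactant end of the path, with C4-C5 at 2.75 Å (bond order 0.05), C3-C5 at 2.63 Å (0.06).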